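`C/[N+:6]([CH2-:3])=[CH:1]/[C:2](C)=O.C/[CH:7]=[CH:8]\CO`

Drawing first, numbers later. In the ylide, N6 carries a methyl group and the formal plus charge, and it is double-bonded to C1 as drawn. C1 carries one hydrogen and an acetyl group, whose carbonyl carbon is C2. C3 is a methylene end with the formal minus charge, bonded to N6. On the alkene, C7 carries a methyl group and C8 a hydroxymethyl group, with a double bond between them. So the ylide has two different ends, C1 with the acetyl group and C3 with two hydrogens, and the two alkene carbons differ as well.

The full step, with labels on the reacting atoms: `C/[N+:6]([CH2-:3])=[CH:1]/[C:2](C)=O.C/[CH:7]=[CH:8]\CO>>C[N:6]1[CH2:3][C@@H:8](CO)[C@@H:7](C)[C@H:1]1[C:2](C)=O`. The step drawn here, read from left to right, is a 1,3-dipolar cycloaddition of an azomethine ylide to an alkene.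

Reading the product side, C1 is joined to C7 and C3 to C8. C1-C7 forms, C3-C8 forms, and C7-C8 and C1-N6 each drop to a single bond. The product is a five-membered ring with one nitrogen in it. The acetyl group stays on C1, the methyl group on C7, the hydroxymethyl group on C8, and the other methyl group on N6. The drawing leaves three things open: how high the climb is, where the transition state lies on the path, and in what order the two new bonds change.

Conventions for these notes: unless something else is named, an energy here is an electronic energy at B3LYP-D3(BJ)/def2-SVP in the gas phase and a barrier is counted from the complex of the two partners. Also, bond orders are Wiberg bond orders in the IAO basis.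

Now the path, with eyes on C1-C7 and C3-C8. 2% of the way along the stretch of the path in which the bonds change, the electronic energy at B3LYP-D3(BJ)/def2-SVP in the gas phase lies 4.8 kcal/mol above the complex of the two partners; C1-C7 measures 2.92 Å (bond order 0.05), C3-C8 measures 2.66 Å (0.08).

Where does the transition state lie? The transition state comes at 35% of the stretch of the path in which the bonds change. Judged by how far the bond changes have come at the transition state, 31% on average (under 40% early, over 60% late), the transition state is early; the per cent of the stretch says where it lies on the way, which is another measure.

How high is it? The calculation gives an 11.0 kcal/mol barrier above the complex of the two partners, in electronic energy at B3LYP-D3(BJ)/def2-SVP in the gas phase. Beside that stands a 13.5 kcal/mol barrier above the complex of the two partners, in electronic energy at ωB97M-V/def2-TZVP//B3LYP-D3(BJ)/def2-SVP in the gas phase. The shape of this transition state is exo, with the acetyl carbonyl group s-cis to the reacting C1-N6 double bond.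

Which of C1-C7 and C3-C8 has come further at that saddle point? At the transition state, C1-C7 is less advanced than C3-C8. And do the two bonds change together or one after the other? Along the path C1-C7 lags behind C3-C8. The path runs in one stage.

Then back to C1-C7 and C3-C8. 52% of the way along the stretch of the path in which the bonds change, the electronic energy at B3LYP-D3(BJ)/def2-SVP in the gas phase lies 6.2 kcal/mol above the complex of the two partners; C1-C7 measures 2.44 Å (bond order 0.38), C3-C8 measures 1.87 Å (0.71).

At 52% of that stretch the path is not yet at its end: the energy there lies 42.0 kcal/mol above the minimum at the product end of the path. The step comes with a reaction energy that comes to -35.8 kcal/mol between the minima at the two ends of the path, in electronic energy at B3LYP-D3(BJ)/def2-SVP in the gas phase. With the geometries unchanged, a better level, ωB97M-V/def2-TZVP, gives this step a reaction energy of -44.5 kcal/mol.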